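How far along its path does the saddle point of this step lie, and where does that stand among steps of its kind?

Let us begin at the reactant end of the path, before any bond has started to change, with the reaction as drawn: `CC(C)[C:6](/[CH:4]=[C:3](/C)[O:7][C:9](C)=O)=[O:8]>>CC(C)/[C:6](=[CH:4]/[C:3](C)=[O:7])[O:8][C:9](C)=O`. The molecule at that end is `CC(=O)O/C(C)=C\C(=O)C(C)C`, and the molecule at the other end is `CC(=O)/C=C(\OC(C)=O)C(C)C`. The step drawn here, read from left to right, is a 1,5-shift of an acyl group between the two oxygens of an enol ester of a 1,3-dicarbonyl compound.

Take the reactant atom by atom. O8 is a ketone oxygen, joined by a double bond to C6. C6 carries an isopropyl group and is joined by a single bond to C4. C4 carries one hydrogen, and a double bond joins it to C3. C3 carries a methyl group and O7. O7 holds two single bonds, one to C3 and one to C9. C9 is the carbonyl carbon of an acetyl group: it carries a methyl group and an oxygen that stays doubly bonded to it in both structures.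

So the atoms O7, C3, C4, C6 and O8 make a chain with an oxygen at each end, and the acetyl group sits on the O7 end. Now read across the arrow. One bond forms and one breaks, and both of them involve C9: O8-C9 forms, and O7-C9 breaks. The acetyl group thus moves from one end of the chain to the other.

The chain between the two oxygens answers with a shift of its drawn bonds. C3-O7 rises to a double bond, and C4-C3 drops to a single bond. C6-C4 rises to a double bond, and O8-C6 drops to a single bond. The methyl group on C3, the hydrogen on C4 and the isopropyl group on C6 stay where they are. The product therefore has a methyl ketone at the C3 end and an acetate oxygen on C6, which still carries the isopropyl group.

A path was followed from the saddle point down to both ends, and the two bonds to C9 are the ones to watch along it.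

At B3LYP-D3(BJ)/def2-SVP in the gas phase: electronic energies, counted from the minimum at the reactant end of the path; a bond's progress is the share made of its change in Wiberg bond order between the path's two ends.

11.6 kcal/mol up to the saddle point, -1.0 kcal/mol from end to end of the path.

At the saddle point O8-C9 measures 1.74 Å (bond order 0.47) and O7-C9 measures 1.73 Å (bond order 0.48).

There the two forming and breaking bonds have come 49% of their way on the mean; in its class, 73 steps computed alike, the median is 50% and eight of ten lie between 49% and 51%: this step lies at the lower edge of that span.

These steps split at their median reaction energy, +0.3 kcal/mol: the half with the lower reaction energies has its saddle points at a median of 50%, the other half at 51%: in this class the two halves do not part clearly; this step is of the half with the lower reaction energies.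

Beside two other classes computed alike, from the most downhill on, each with its median reaction energy and the median of how far the bonds have come at its saddle points: 65 steps of the kind a loss of carbon dioxide from a dioxazolone to an isocyanate (the Lossen type): -46.0 kcal/mol, 45%; 2,117 steps of the kind a Claisen-type [3,3]-sigmatropic rearrangement of an allyl vinyl or allyl aryl ether, sulfide or amine: -16.3 kcal/mol, 44%; this step's own class, 73 steps: +0.3 kcal/mol, 50%.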